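`C[C:9]1=[C:8](c2ncco2)[CH2:3][C:6](=[O:4])[CH2:2]1>>C[C:9]([C:8](c1ncco1)=[CH2:3])=[CH2:2].[C-:6]#[O+:4]`

`C[C:9]1=[C:8](F)[CH2:3][C:6](=[O:4])[CH2:2]1>>C[C:9]([C:8](F)=[CH2:3])=[CH2:2].[C-:6]#[O+:4]`

The two reactions drawn here belong to one class: read from left to right, each is a cheletropic loss of carbon monoxide from a cyclic ketone to a diene.

The single change between the two structures is the group on C8: an oxazol-2-yl ring, joined through the carbon between its nitrogen and oxygen, in the oxazol-2-yl member, and a fluorine atom in the fluoro member. Everything else in the two reactants is alike. Each is a five-membered ring ketone whose ring runs C6, C3, C8, C9, C2, with the carbonyl carbon C6 bonded to O4, a double bond between C8 and C9, a methyl group on C9, and methylene groups at C3 and C2 on either side of C6. In both members C3-C6 breaks and C2-C6 breaks, the two ring bonds at C6, and C6 departs with O4 as carbon monoxide. C3-C8 rises to a double bond, C9-C2 rises to a double bond, C6-O4 rises to a triple bond, and C8-C9 drops to a single bond. The changed group sits directly on C8, an atom of both C3-C8 and C8-C9, and C8 is next to C3, one of the two carbons that lose their bond to C6. The organic product of each member is an open-chain diene, with methylene ends at C3 and C2, the methyl group on C9 and the changed group on C8; the oxazole ring of the oxazol-2-yl member is untouched as drawn.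

The two barriers have the same kind of zero: the reactant at its lowest located minimum; one set of geometries, from the gas phase, serves both media; which barrier is the lower is said only for gaps over 1.0 kcal/mol; the numbers compared are electronic energies at B3LYP-D3(BJ)/def2-SVP.

The oxazol-2-yl member's barrier stands at 56.8 kcal/mol and the fluoro member's at 54.4 kcal/mol in the gas phase, a gap of 2.4 kcal/mol with the fluoro member as the lower.

The barriers in a conductor-like polarizable continuum model of toluene are 58.2 kcal/mol for the oxazol-2-yl member and 55.5 kcal/mol for the fluoro member; the fluoro member's is the lower by 2.7 kcal/mol.

With the change of medium the oxazol-2-yl member's barrier moves by +1.4 kcal/mol and the fluoro member's by +1.1 kcal/mol; the gap between the two, counted as the fluoro member's barrier less the oxazol-2-yl member's, changes from -2.4 kcal/mol to -2.7 kcal/mol, by 0.3 kcal/mol.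

Taking the counted pairs of the class together, 320 pairs of 264 reactions, 1.1 kcal/mol is the median size of a barrier's move and 0.1 kcal/mol that of a gap's; eight of ten gaps move by 0.3 kcal/mol or less; among the 131 pairs with a called gap in the gas phase the order is the same in the conductor-like model of toluene for 122, the other way round for none and too close to call for 9; this pair is among those counted.

Turning to a further pair of the class, the gap in the gas phase carries over to the conductor-like model of toluene as it is, within 0.3 kcal/mol in eight cases of ten; the barriers themselves move at least twice as far: 1.1 kcal/mol in the median against 0.1 kcal/mol; these numbers are on the change of medium alone, not on how true the continuum model is.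

For this pair the gap's move is 0.3 kcal/mol: within the 0.3 kcal/mol that covers eight cases of ten; and the order stands: the lower barrier is the fluoro member's in the gas phase and in the conductor-like model of toluene.

How often such an estimate holds was counted on some computed cases of the class; for further cases it may hold less often.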